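Which number is "the barrier" of this step, when one saddle point comes with several?

Let us begin with the structures: `C1COC([C:5](/[CH:2]=[CH:9]/COC[CH:3]=[CH2:6])=[CH2:1])O1>>C1COC([C:5]2=[CH:2][C@@H:9]3COC[C@@H:3]3[CH2:6][CH2:1]2)O1`. C5 carries a five-membered ring with two oxygen atoms, and it is double-bonded to C1, a methylene end. C5 is also joined to C2, which is double-bonded to C9. C9 carries a chain of carbon, oxygen and carbon that runs on to C3, and C3 is double-bonded to C6, another methylene end.

The step drawn here, read from left to right, is an intramolecular Diels-Alder reaction. Two bonds form, C9-C3 and C1-C6. C2-C5 rises to a double bond, while C9-C2, C5-C1 and C3-C6 each drop to a single bond. The drawn product holds a six-membered carbon ring fused to a five-membered ring with one oxygen atom.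

How high is the saddle point on the way there? And how does that number depend on the kind of energy and on the starting point of the count?

First we fix the terms: the level is ωB97M-V/def2-TZVP//B3LYP-D3(BJ)/def2-SVP in the gas phase and the energies are given in electronic energy, unless something else is named; a barrier is counted from the reactant at its lowest located minimum. The calculation gives the step a barrier of 25.0 kcal/mol in electronic energy above the reactant at its lowest located minimum at ωB97M-V/def2-TZVP//B3LYP-D3(BJ)/def2-SVP in the gas phase.

Now we go along the kinds of energy, keeping the starting point. Zero-point energy brings a barrier of 25.6 kcal/mol in electronic energy with zero-point energy above the reactant at its lowest located minimum at ωB97M-V/def2-TZVP//B3LYP-D3(BJ)/def2-SVP in the gas phase. Next comes a barrier of 24.3 kcal/mol in enthalpy above the reactant at its lowest located minimum at ωB97M-V/def2-TZVP//B3LYP-D3(BJ)/def2-SVP in the gas phase. The step then carries a barrier of 28.2 kcal/mol in free energy (harmonic, 1 atm) above the reactant at its lowest located minimum at ωB97M-V/def2-TZVP//B3LYP-D3(BJ)/def2-SVP in the gas phase. On the other standard state it carries a barrier of 28.2 kcal/mol in free energy (harmonic, 1 M) above the reactant at its lowest located minimum at ωB97M-V/def2-TZVP//B3LYP-D3(BJ)/def2-SVP in the gas phase.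

The treatment of low modes after Grimme gives each vibration an entropy between that of a harmonic oscillator and that of a free rotor, the softer the vibration the closer to the rotor, while zero-point energy and enthalpy stay harmonic. With that treatment the step carries a barrier of 27.4 kcal/mol in free energy (low modes after Grimme, 1 atm) above the reactant at its lowest located minimum at ωB97M-V/def2-TZVP//B3LYP-D3(BJ)/def2-SVP in the gas phase. The other standard state gives a barrier of 27.4 kcal/mol in free energy (low modes after Grimme, 1 M) above the reactant at its lowest located minimum at ωB97M-V/def2-TZVP//B3LYP-D3(BJ)/def2-SVP in the gas phase.

Where does the count start? So far the zero has been the reactant at its lowest located minimum. The path has a minimum at its reactant end, and that is a starting point of its own. Counted from there, the same saddle point carries a barrier of 22.5 kcal/mol in electronic energy above the minimum at the reactant end of the path at ωB97M-V/def2-TZVP//B3LYP-D3(BJ)/def2-SVP in the gas phase.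

Where does the step lead? It has a -42.3 kcal/mol reaction energy in electronic energy between the minima at the two ends of the path at B3LYP-D3(BJ)/def2-SVP in the gas phase. It also has a -44.6 kcal/mol reaction energy in electronic energy between the minima at the two ends of the path at ωB97M-V/def2-TZVP//B3LYP-D3(BJ)/def2-SVP in the gas phase.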